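`C[N+:6](C)([O-:4])[CH2:7]/[CH:8]=[CH:3]/c1ccccc1`

Take the bonds to be made and broken, C3-O4 and C7-N6, and read them off the reaction as drawn: `C[N+:6](C)([O-:4])[CH2:7]/[CH:8]=[CH:3]/c1ccccc1>>C[N:6](C)[O:4][C@H:3](c1ccccc1)[CH:8]=[CH2:7]`. The step drawn here, read from left to right, is a [2,3]-Meisenheimer rearrangement of an allylic amine oxide.

What is the starting molecule? It is overall neutral but carries two formal charges. N6 has the plus charge and bears two methyl groups, O4 and C7, while O4 has the minus charge and is bonded to N6 alone. Where does the chain from N6 lead? It runs to C7, a methylene carbon, and on to C8, and C8 is joined to C3 by a double bond. C8 bears one hydrogen, and C3 bears one hydrogen and the phenyl ring.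

Now, which changes do you have to make? C3-O4 forms, and C7-N6 breaks. C3-C8 drops to a single bond, and C8-C7 rises to a double bond.

What is new in the product? The formal charges are gone: N6 is neutral, and O4 now links it to C3. C3 is a stereocentre, drawn with one configuration, and it bears O4 and a vinyl group that ends in C7, now a terminal methylene carbon.

The two barriers told here count from the reactant at its lowest located minimum; in this class one molecule passes through the saddle point; all at B3LYP-D3(BJ)/def2-SVP, geometries and harmonic frequencies too, as an ideal gas at 298.15 K and 1 atm. From electronic to Gibbs free energy a barrier adds three changes: zero-point energy, thermal enthalpy, and entropy times minus the temperature. This step's barrier goes from 10.7 kcal/mol in electronic energy to 8.9 kcal/mol in free energy: by -1.8 kcal/mol. -1.2 kcal/mol is the median correction over 91 of the class's steps, and -2.1 kcal/mol to -0.3 kcal/mol holds four in five of them; the step told here lies inside that range. The class's lesson for a further step: electronic barrier less 1.2 kcal/mol for the barrier in free energy; a margin of 0.9 kcal/mol covered at least four in five counted steps. Here: 10.7 kcal/mol less 1.2 kcal/mol leaves 9.5 kcal/mol, against 8.9 kcal/mol computed: 0.6 kcal/mol apart, inside the margin. With the geometries unchanged, a better level, ωB97M-V/def2-TZVP, gives this step an electronic barrier of 22.5 kcal/mol.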